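`O=c1o[cH:4][c:7](C(F)(F)F)[cH:9][cH:5]1.c1coc([C:6]#[CH:1])n1`

Notes to self. Same in both reactions: the ring partner `O=c1o[cH:4][c:7](C(F)(F)F)[cH:9][cH:5]1`, with its trifluoromethyl group on C7, and an alkyne whose end carbon C1 bears a hydrogen. Ring carbons C4 and C5 take up the two alkyne carbons, so the two new bonds are C4-C1 and C5-C6, both formed in the same step. The oxazol-2-yl case as drawn: `O=c1o[cH:4][c:7](C(F)(F)F)[cH:9][cH:5]1.c1coc([C:6]#[CH:1])n1>>O=C1O[C@H:4]2[C:7](C(F)(F)F)=[CH:9][C@@H:5]1[C:6](c1ncco1)=[CH:1]2`. Reading the product side, C9-C7 rises to a double bond, C5-C9 drops to a single bond, C7-C4 drops to a single bond, and C1-C6 drops from a triple to a double bond.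

What changes is the group on C6: oxazol-2-yl in that alkyne, tert-butyl in `CC(C)(C)[C:6]#[CH:1]`. C6 gains a bond to C5, so the change sits directly on a reacting atom. C1, at the other end of the alkyne, carries the same hydrogen in both.

Open questions. How high is the barrier with each group? How far has each new bond come at the transition state, and how evenly do the two change? Where does the step end?

Energies first: unless something else is named, an energy here is an electronic energy at ωB97M-V/def2-TZVP on geometries from B3LYP-D3(BJ)/def2-SVP in the gas phase, and a barrier is counted from the separated molecules. On the barrier itself, from the tert-butyl member to the oxazol-2-yl member the barrier in electronic energy above the separated molecules at ωB97M-V/def2-TZVP//B3LYP-D3(BJ)/def2-SVP in the gas phase goes down by 1.4 kcal/mol, from 22.2 kcal/mol to 20.8 kcal/mol.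

Now the transition states. For the bonds, the bond orders are of Wiberg's kind, in the IAO basis, at B3LYP-D3(BJ)/def2-SVP. As for their position on the path, the transition state is early in both members.

The group stands on C6. The next bond to ask about is C5-C6. How far has it come in each member, and how far have the two forming bonds come on average? Here the two members are about the same in the mean share of their change in bond order that the two forming bonds have made and the share of its change in bond order that C5-C6 has made, all at the transition state.

C4-C1 is the other new bond, with C1 at the opposite end of the alkyne from the group. How far has it come? In the calculation, C4-C1 has made 41% of its change in bond order at the transition state of the tert-butyl member, and C4-C1 has made 36% of its change in bond order at the transition state of the oxazol-2-yl member.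

Which new bond has come further within the tert-butyl member? There, C4-C1 is further along than C5-C6 at the transition state of the tert-butyl member.

How evenly do the two bonds change? Comparing the two saddle points, the synchronicity at the transition state of the oxazol-2-yl member, 0.87, is larger than that at the transition state of the tert-butyl member, 0.73.

Where does the step end? The products are `O=C1O[C@@H]2C=C(c3ncco3)[C@H]1C=C2C(F)(F)F` and `CC(C)(C)C1=C[C@H]2OC(=O)[C@@H]1C=C2C(F)(F)F`. For these two, the reaction energy in electronic energy between the separate, relaxed molecules of the two sides at ωB97M-V/def2-TZVP//B3LYP-D3(BJ)/def2-SVP in the gas phase for the oxazol-2-yl member, -46.0 kcal/mol, is lower than that for the tert-butyl member, -41.5 kcal/mol.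

Back at the barriers for a closing look, the barrier in electronic energy above the separated molecules at B3LYP-D3(BJ)/def2-SVP in the gas phase for the oxazol-2-yl member, 15.7 kcal/mol, is lower than that for the tert-butyl member, 17.1 kcal/mol.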